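The task is to say how the five-membered ring of `C[C:3]1=[C:1](Br)[C:4](=O)[C:6](=[O:8])[N:9]1C` gives up carbon monoxide to leave `C/N=C(\C)C(Br)=C=O`, and what that step costs.

C3 carries a methyl group and is double-bonded to C1, which carries the bromine. C4 is a carbonyl carbon bonded to C1. C6 is a second carbonyl carbon with O8 as its oxygen, bonded to C4 on one side and to N9 on the other. N9 carries the other methyl group and closes the ring to C3. So C6 has two ring neighbours and must lose both: N9-C6 breaks, C6-C4 breaks, and no bond forms as drawn. C6 leaves with O8 as the carbon monoxide, and C6-O8 rises to a triple bond. In the open chain that remains, N9-C3 rises to a double bond, C4-C1 rises to a double bond and C1-C3 drops to a single bond.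

From the structures alone, one would expect the two bonds to C6 to behave differently. The forecaster reasoned that C6-C4 would be the weak link, a single bond between two carbonyl carbons. The forecaster argued that N9-C6 would be an amide bond strengthened by the nitrogen lone pair. The ring should therefore open at C6-C4 first. The path should then run in two stages, carbon-carbon cleavage and then carbon-nitrogen departure. The forecaster reasoned that the cost of the step would lie in bond cleavage. That cost should be repaid only in part by the bonds gained. The barrier should therefore be that of a thermal loss of carbon monoxide from a cyclic dicarbonyl. The transition state should then resemble the ring-opened side, which would make it late.

Now the path itself, from the reactant end. What follows is electronic energy at B3LYP-D3(BJ)/def2-SVP in the gas phase wherever nothing else is named, with each barrier counted from the minimum at the reactant end of the path. By bond order is meant the Wiberg bond order in the IAO basis.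

What to look at on the climb is the pair of bonds that tie C6 into the ring: at 25% of the stretch of the path in which the bonds change the electronic energy at B3LYP-D3(BJ)/def2-SVP in the gas phase is 28.6 kcal/mol above the minimum at the reactant end of the path, with N9-C6 at 1.58 Å (bond order 0.88), C6-C4 at 1.96 Å (0.61).

Where does the transition state lie? The transition state comes at 63% of the stretch of the path in which the bonds change. The blind forecast that the transition state would be late holds: judged by how far the bond changes have come, the transition state is late.

How high is that point? Its height in the calculation comes to a 50.7 kcal/mol barrier in electronic energy above the minimum at the reactant end of the path at B3LYP-D3(BJ)/def2-SVP in the gas phase, set beside a 48.0 kcal/mol barrier in electronic energy above the minimum at the reactant end of the path at ωB97M-V/def2-TZVP//B3LYP-D3(BJ)/def2-SVP in the gas phase. On the height, the blind forecast of 38.0 kcal/mol for the barrier in electronic energy above the minimum at the reactant end of the path at B3LYP-D3(BJ)/def2-SVP in the gas phase lies 12.7 kcal/mol under the calculated value.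

How are the changes of the two ring bonds spaced along the path? N9-C6 is half changed at 41% of the stretch of the path in which the bonds change, and C6-C4 is half changed at 41% of that stretch. The blind forecast that C6-C4 would change before N9-C6 along the path stays open: the calculation does not settle it.

Near the close of the stretch, the eye goes back to the same two bonds around the departing carbon: at 98% of the stretch of the path in which the bonds change the electronic energy at B3LYP-D3(BJ)/def2-SVP in the gas phase is 47.2 kcal/mol above the minimum at the reactant end of the path, with N9-C6 at 2.51 Å (bond order 0.11), C6-C4 at 2.81 Å (0.03).

As for the shape of the path, the blind forecast that the path would run in two stages does not hold: the path runs in one stage.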